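A: The problem as it is set. Take the rearrangement `C/N=[C:9](N)/[C:3](N)=[N:2]/O>>C/N=[C:9](\N)[N:2](O)[C-:3]=[NH2+]`, in which one molecule gives one molecule. How high is the barrier, and what is the reaction energy? The convention for the answer is this: unless something else is named, an energy here is an electronic energy at B3LYP-D3/TZVP in the gas phase, and a barrier is counted from the reactant as the data set optimised it on its own. The energies are the RGD1 data set's own, at B3LYP-D3/TZVP; the set assigned the saddle point to this reaction with a trained classifier and reports no path followed from it at a DFT level; bond orders and charges are ours, at B3LYP-D3(BJ)/def2-SVP on the data set's geometries.

B: Read the structures to me, then.

A: In the reactant C9 is the amidine carbon. It carries an amino group and a double bond to a methyl-bearing nitrogen, and it is bonded to C3. C3 carries its own amino group and a double bond to N2, and N2 bears the hydroxyl group. In the product C9 sits on N2. Two bonds change: C3-C9 breaks and C9-N2 forms.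

B: What is left at C3?

A: As drawn, C3 keeps two neighbours, N2 and the nitrogen of its amino group. It is written with a negative formal charge next to a positively charged nitrogen.

B: And the shape of the saddle point?

A: C9, C3 and N2 are the reacting atoms, so they form a ring of three atoms.

B: What would one say about the barrier from the structures alone?

A: The forecaster reasoned that the nitrogen lone pairs on C9 would support positive character on the bridging carbon and ease the shift. It reasoned that the hydroxyl group on N2 stays in place, so that no leaving group would push the step. The forecaster pictured the product as an amino-stabilised carbene that should lie above the closed-shell reactant. The forecaster concluded that the barrier should sit in the upper range for uncatalysed shifts of this kind.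

B: What does the calculation give?

A: It gives a barrier of 70.4 kcal/mol in electronic energy at B3LYP-D3/TZVP in the gas phase (above the reactant as the data set optimised it on its own). On the height of the barrier, the blind forecast of 58.0 kcal/mol for the barrier in electronic energy at B3LYP-D3/TZVP in the gas phase (above the reactant as the data set optimised it on its own) came out 12.4 kcal/mol too low.

B: Where does the product stand?

A: The calculation gives a reaction energy of 26.6 kcal/mol in electronic energy at B3LYP-D3/TZVP in the gas phase (between the molecules of the two sides, each as the data set optimised it on its own). For the way back it gives a 43.7 kcal/mol reverse barrier in electronic energy at B3LYP-D3/TZVP in the gas phase (above the product as the data set optimised it on its own).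

B: Now the geometry of the three-membered ring. What was expected there?

A: The forecaster expected a late, tight transition state. It reasoned that C3-C9 should be stretched beyond a normal single bond, with C9-N2 expected to be only partly made.

B: And the lengths?

A: The saddle point shows lengths of 1.70 Å for C9-N2 and 1.78 Å for C3-C9 at the transition state. For the forming bond, the forecast of 1.90 Å for C9-N2 came out 0.20 Å too long. For the breaking bond, the forecast of 2.02 Å for C3-C9 came out 0.24 Å too long.

B: Lengths are one measure. How far has each bond changed?

A: A word on the measure: bond orders are Wiberg bond orders in the IAO basis and charges are IAO charges, at B3LYP-D3(BJ)/def2-SVP on the data set's geometries. On each bond's share: C9-N2 has made 55% of its change in bond order at the transition state, and C3-C9 has made 51% of its change in bond order. On its position, the saddle point is central.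

B: Does the bridging carbon carry positive charge?

A: The calculation gives a charge of 0.33 e on C9 at the transition state, beside a charge of 0.01 e on C3 and a charge of -0.09 e on N2.

In short: a barrier of 70.4 kcal/mol in electronic energy at B3LYP-D3/TZVP in the gas phase (above the reactant as the data set optimised it on its own); a reaction energy of 26.6 kcal/mol in electronic energy at B3LYP-D3/TZVP in the gas phase (between the molecules of the two sides, each as the data set optimised it on its own).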